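A: The forecaster had the structures, the bonds that change, the level, the medium and the question asked; it had no number of the calculation.

B: Then show me what it had.

A: The reaction as drawn is `[cH:1]1[cH:3]cc(N2C(N([C@@H](C)C(NO)=O)CC2)=O)c[c:6]1OCc1ccc(cc1)[N+](=O)[O-].[CH3:5]>>C1CN(C2C=[C:6](OCc3ccc([N+]([O-])=O)cc3)[C@@H:1]([CH:3]C=2)[CH3:5])C(N1[C@@H](C)C(=O)NO)=O`.

A: The drawing shows an attack of a small carbon radical at a ring carbon of a six-membered aromatic ring.

B: Which atoms should I watch?

A: C5 is the carbon of the methyl radical, and C1-C5 forms to the ring carbon C1. C6, the ring neighbour of C1, bears the benzyloxy group. In the drawn product, C3-C1 and C1-C6 each drop to a single bond.

B: How did the forecaster reason from there?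

A: The forecaster reasoned that the strong new sigma bond would repay the lost aromatic ring, and that the transition state would be early. It reasoned from the electronic barrier for attack on plain benzene. It expected the merging of two species into one to add a free energy charge through lost translational and rotational entropy.

B: Did the substituents count for anything?

A: The forecaster reasoned that the oxygen on C6 and the para nitrogen would sit on spin-bearing sites and stabilise the radical through their lone pairs. It expected an early transition state to feel only part of that help, so the barrier should lie slightly below the benzene case. It expected a long C1-C5 bond at the transition state, the mark of an early one.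

B: What are the calculated numbers based on?

A: For the numbers, gas-phase free energy (low modes treated after Grimme, 298 K, 1 atm) is meant, measured from the separated molecules.

A: The energies and structures were produced by OrbMol v2 (a neural network potential). The barrier comes from a single initial conformer.

B: How high does the barrier lie?

A: The computation returns an 18.5 kcal/mol barrier. The blind forecast of 16.5 kcal/mol for the barrier lay 2.0 kcal/mol too low.

B: And the energy of the whole step?

A: The computed step carries a reaction energy of -5.2 kcal/mol between the separate, relaxed molecules of both sides.

B: What do the ring bonds at C1 look like?

A: One ring bond has a C3-C1 length of 1.38 Å at the reactant end, C3-C1 measuring 1.40 Å at the transition state and C3-C1 measuring 1.50 Å at the end of the path. The other has a C1-C6 separation of 1.39 Å in the path's first minimum, C1-C6 measuring 1.42 Å at the saddle point and C1-C6 measuring 1.50 Å at the end of the path.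

B: And the new bond?

A: The optimised structures have a C1-C5 length of 1.54 Å at the end of the path and C1-C5 measuring 2.20 Å in the transition structure. The guess of 2.29 Å for C1-C5 was 0.09 Å too long. The potential was fitted to ωB97M-V with def2-TZVPD. To agree with DFT on similar steps, the energy of the separated reactants was raised by four tenths of a kcal/mol.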